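What could the forecaster see, and what not? It saw the drawn reaction `O=[CH:7][NH:9][CH:5]1CC1>>C1C[C:5]1=[NH:9].O=[CH2:7]`, the list of bonds that change and the kind of calculation to be matched. It saw no energy and no geometry.

What do the structures alone say? In the reactant `O=[CH:7][NH:9][CH:5]1CC1` the nitrogen N9 sits between the formyl carbon C7 and the ring carbon C5, and C5 carries H5. On the product side stand `[NH:9]=[C:5]1CC1` and `[CH2:7]=O`. C7-H5 forms. C5-H5 breaks. C7-N9 breaks. The bond N9-C5, drawn single in the reactant, rises to a double bond. The four reacting atoms H5, C5, N9 and C7 close a ring of four at the saddle point.

How did the forecaster get from there to numbers? The forecaster reasoned that a hydrogen handed between two carbons in so small a ring would be poorly aligned for the transfer. It reasoned that the amide bond to be cut should be a strong one, and that the bond from a three-membered ring carbon to hydrogen should be strong as well. From these costs it expected a barrier of the size it thought usual for four-centre hydrogen shifts. The forecaster assumed that turning an amide into two smaller molecules would cost energy, so it expected a late transition state. For the hydrogen it expected a position a little beyond the middle of the transfer, and it guessed one length for each of the two bonds to H5 accordingly.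

What has to be known before any number can be weighed? Whose numbers they are and of what kind.

The energies at B97-D3/def2-mSVP are electronic energies in the gas phase, each side as the set optimised it, the molecules of a side together as one complex: the energies and the saddle point come from the data set of Grambow, Pattanaik and Green, which checked that the motion of the imaginary mode fits the bonds that change and reports no path followed down from the saddle point. Ours, at B3LYP-D3(BJ)/def2-SVP on the set's geometries, are the bond orders (Wiberg, IAO basis), the IAO charges and any energy named at that level.

Where does H5 sit at the saddle point? The calculation gives C7-H5 at 1.34 Å and C5-H5 at 1.44 Å and C7-N9 at 1.95 Å at the transition state. For reference, the calculation gives C5-H5 at 1.09 Å in the reactant, and C7-H5 at 1.11 Å in the products' complex. How far has each bond changed? In bond order, C7-H5 has made 53% of its change in bond order at the transition state, and C5-H5 has made 63% of its change in bond order. On the amide bond: C7-N9 has made 63% of its change in bond order. On the average: the three forming and breaking bonds have made 60% of their change in bond order on average. The remaining bond of the ring appears as N9-C5 with a bond order of 1.26. The motion at the saddle point has a single imaginary frequency of 1222i cm-1.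

How high is the saddle point? The calculation gives a barrier above the reactant that comes to 87.7 kcal/mol. What does the step cost overall? The calculation gives a reaction energy that comes to 44.4 kcal/mol. For the way back it gives a 43.3 kcal/mol reverse barrier above the products' complex.

Now the verdicts, item by item. On the forming bond: the blind forecast of 1.32 Å for C7-H5 at the transition state came out 0.02 Å too short, which counts as a hit. On the breaking bond to hydrogen: the forecast of 1.40 Å for C5-H5 came out 0.04 Å too short, which counts as a hit. On the position of the saddle point: the blind forecast that the transition state would be late does not hold: this is a central transition state. On the energy: the blind forecast of 72.0 kcal/mol for the barrier came out 15.7 kcal/mol too low. A second calculation, at the more reliable ωB97M-V/def2-TZVP//B3LYP-D3(BJ)/def2-SVP, gives this step a forward barrier of 96.1 kcal/mol.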